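What happens to the bonds in this selenoxide, and how high is the barrier of the step?

Let us start from the groups at the reacting atoms in the step as drawn: `C[Se@@:9](=[O:6])[CH2:3]/[CH:4]=[CH:7]/c1cccc(Cl)c1>>C[Se:9][O:6][C@H:7](c1cccc(Cl)c1)[CH:4]=[CH2:3]`. On the left, Se9 carries a methyl group, the doubly bonded O6 and the methylene carbon C3. C3 is joined to C4. C4 and C7 share a double bond, drawn trans, and C7 bears one hydrogen and a phenyl ring with a chlorine meta to C7. Se9 is drawn as a stereocentre, and C7 is an alkene carbon with no stereo label.

As drawn, from left to right, this step is a [2,3]-sigmatropic rearrangement of an allylic sulfoxide or selenoxide (the Mislow-Evans type).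

Now take the chain atom by atom, from the oxygen to the aryl-bearing carbon. O6 and C7 are not bonded on the left. On the right they are: C7-O6 forms. C3-Se9 breaks, and selenium parts from the methylene carbon. Three further bonds change order in the same step: C4-C3 rises to a double bond, C7-C4 drops to a single bond, and Se9-O6 drops to a single bond. At the saddle point the reacting atoms O6, Se9, C3, C4 and C7 make up a ring of five atoms. The methyl group stays on selenium and the chlorophenyl ring stays on C7.

What is new in the product is the link from selenium through oxygen to carbon. Se9 now bears the methyl group and O6. C7 is now a stereocentre bearing hydrogen, the chlorophenyl ring, O6 and C4, and C3 has become the methylene end of a terminal vinyl group.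

Electronic energies in the gas phase, barriers from the reactant at its lowest located minimum; both levels on geometries from B3LYP-D3(BJ)/def2-SVP. The barrier of this step: 9.5 kcal/mol at B3LYP-D3(BJ)/def2-SVP; 17.9 kcal/mol at ωB97M-V/def2-TZVP; the move, +8.4 kcal/mol. Its class, 63 steps computed alike, has a median of +12.1 kcal/mol for that change, with eight of ten from +7.2 kcal/mol to +13.2 kcal/mol: this step lies inside that span. Add the class's median to a barrier at B3LYP-D3(BJ)/def2-SVP: in eight of ten or more of these steps the sum lay within 4.9 kcal/mol of the barrier at ωB97M-V/def2-TZVP; on a next step of the class allow for as much. On this step itself 9.5 kcal/mol with the median added gives 21.6 kcal/mol, 3.7 kcal/mol from the 17.9 kcal/mol at ωB97M-V/def2-TZVP: within that allowance; with nothing added the two barriers lie 8.4 kcal/mol apart; this step is itself among the 63 steps counted.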